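The question is by what path the step `CC(C)C[c:8]1[n:4][s:7][c:5](=O)[o:6]1>>CC(C)C[C:8]#[N+:4][S-:7].O=[C:5]=[O:6]` runs and how high its barrier is. The ring of `CC(C)C[c:8]1[n:4][s:7][c:5](=O)[o:6]1` has five members. C8 bears the isobutyl group and is bonded to N4 and O6. C5 bears the carbonyl oxygen outside the ring and is bonded to O6 and S7. N4 links C8 to S7. Two bonds break, C8-O6 and S7-C5. C5 leaves with O6 and the carbonyl oxygen as `O=C=O`, and C8, N4 and S7 remain as `CC(C)C[C:8]#[N+:4][S-:7]`. In that species C8-N4 is drawn as a triple bond.

The step drawn here, read from left to right, is a loss of carbon dioxide from a 1,3,4-oxathiazol-2-one to a nitrile sulfide.

The forecaster reasoned that S7-C5 would be long and polarizable and that sulfur would carry the developing negative charge well. It thought that C8-O6 would be shorter and would have partial double-bond character. The forecaster concluded that S7-C5 should stretch first and that C8-O6 should follow. It expected a single transition state in one stage with no intermediate. The forecaster reasoned that both bonds would be partly broken at the saddle, so the transition state should sit centrally between reactant and product. The forecaster inferred the height of the barrier from the sustained heating that such a ring should need.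

Now to the calculation. For the energies, unless something else is named, an energy here is an electronic energy at B3LYP-D3(BJ)/def2-SVP in the gas phase, and a barrier is counted from the minimum at the reactant end of the path. By bond order is meant the Wiberg bond order in the IAO basis.

Where does the transition state lie? The transition state lies at 49% of the stretch of the path in which the bonds change. C8-O6 and S7-C5 are the bonds to look at: at 49% of the stretch of the path in which the bonds change the electronic energy at B3LYP-D3(BJ)/def2-SVP in the gas phase is 32.2 kcal/mol above the minimum at the reactant end of the path, with C8-O6 at 2.05 Å (bond order 0.26), S7-C5 at 2.19 Å (0.53). On the position of the transition state, the blind forecast that the transition state would be central does not hold: the two breaking bonds have made 62% of their change in bond order at the transition state, on average: by that measure (under 40% early, over 60% late) it is late; where it lies on the way, in per cent of the stretch, is another measure.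

Do the two bonds change together or one after the other? The blind forecast that S7-C5 would change before C8-O6 along the path does not hold: along the path S7-C5 lags behind C8-O6. C8-O6 is half changed at 32% of the stretch of the path in which the bonds change, and S7-C5 is half changed at 49% of that stretch.

How high is the climb? It comes to a barrier of 38.6 kcal/mol in electronic energy above the minimum at the reactant end of the path at ωB97M-V/def2-TZVP//B3LYP-D3(BJ)/def2-SVP in the gas phase. Right beside it stands a barrier of 32.2 kcal/mol in electronic energy above the minimum at the reactant end of the path at B3LYP-D3(BJ)/def2-SVP in the gas phase. The blind forecast of 32.0 kcal/mol for the barrier in electronic energy above the minimum at the reactant end of the path at B3LYP-D3(BJ)/def2-SVP in the gas phase came out 0.2 kcal/mol too low, which counts as a hit. The blind forecast that the path would run in one stage holds: the path runs in one stage.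

Next come C8-O6 and S7-C5 once more: at 96% of the stretch of the path in which the bonds change the electronic energy at B3LYP-D3(BJ)/def2-SVP in the gas phase is 18.5 kcal/mol above the minimum at the reactant end of the path, with C8-O6 at 2.53 Å (bond order 0.02), S7-C5 at 2.65 Å (0.13). At 96% of that stretch the path is not yet at its end: the energy there lies 9.6 kcal/mol above the minimum at the product end of the path. The calculation gives a reaction energy of 8.9 kcal/mol in electronic energy between the minima at the two ends of the path at B3LYP-D3(BJ)/def2-SVP in the gas phase.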